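Let us begin with what the forecaster had on the board and what it lacked. It had the two drawn structures, `N#[C:9]/[C:1](=[CH:7]/N)[NH2:6]` and `N#[C:9][CH:7](N)[C-:1]=[NH2+:6]`, the list of bonds that change, and the level and the medium of the calculation. It had no energy, no length and no bond order from the calculation.

We read the drawing ourselves. C1 carries the cyano carbon C9 and the amino nitrogen N6, and it is doubly bonded to C7, which bears a hydrogen and the other amino group. In the product C9 stands on C7. So C7-C9 forms and C1-C9 breaks. C1-C7 drops to a single bond, and C1-N6 rises to a double bond. As drawn, C1 ends with a formal negative charge and N6 with a formal positive one. C1, C7 and C9 are the three atoms that make a ring at the saddle point, with N6 outside it.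

Now the forecast. The forecaster reasoned that this is a shift of the cyano group from one alkene carbon to its neighbour. It thought that C1 would be left with an electron pair supported only by the amino nitrogen beside it. The forecaster pictured the product as a divalent carbon written in its ylide form, and it expected the step to cost much energy. The forecaster argued that the conjugation of the alkene with its amino groups and its cyano group would be given up along the way. From the costly product it inferred that the transition state should look like that product. The cyano carbon was expected to bridge C1 and C7 in a triangle, and it should already sit close to C7 and away from C1. The forecaster expected both partial bonds to be longer than an ordinary single bond. For the barrier it guessed a value in the range that it thought usual for thermally inaccessible shifts on closed-shell alkenes.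

We turn to the calculation, geometry before energy. On the course of the path, the path has a single stage, and the saddle point carries a single imaginary frequency of 527i cm-1. The bond that closes the triangle comes next: the optimised saddle point has C7-C9 measuring 1.64 Å at the transition state, to be set against C7-C9 measuring 1.48 Å at the product end of the path. For this new bond, the blind forecast of 1.80 Å for C7-C9 at the transition state was 0.16 Å too long. On the other edge of the triangle, the reactant minimum shows C1-C9 measuring 1.43 Å at the reactant end of the path, and the saddle point shows C1-C9 measuring 1.70 Å at the transition state. The forecast of 2.00 Å for C1-C9 was 0.30 Å too long.

How far have the bonds come at this point? A word on terms: by bond order is meant the Wiberg bond order in the IAO basis, by charge the IAO charge, at B3LYP-D3(BJ)/def2-SVP. The two edges to the cyano carbon show a C7-C9 bond order of 0.66 at the transition state and a C1-C9 bond order of 0.59. The two bonds that only change their order show a C1-N6 bond order of 1.36 and a C1-C7 bond order of 1.17. Counted as progress, C7-C9 has made 64% of its change in bond order, and C1-C9 has made 48% of its change in bond order. For the pair, the two forming and breaking bonds have made 56% of their change in bond order on average. As to where the saddle point lies along the path, the blind forecast that the transition state would be late does not hold: the saddle point is central.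

What does the imaginary mode itself move? In that mode, of the stretching of the two forming and breaking bonds in the imaginary mode, C1-C9 makes up 71%.

The energies remain, and we need a convention for them: barriers are counted from the minimum at the reactant end of the path; unless something else is named they are given in electronic energy, in the gas phase, at ωB97M-V/def2-TZVP//B3LYP-D3(BJ)/def2-SVP. Between the two ends we find a reaction energy of 38.0 kcal/mol in electronic energy between the minima at the two ends of the path at ωB97M-V/def2-TZVP//B3LYP-D3(BJ)/def2-SVP in the gas phase. The height of the saddle point was evaluated with three functionals on one geometry: with the saddle point and the minima on both sides kept as optimised at B3LYP-D3(BJ)/def2-SVP, the barrier in electronic energy above the minimum at the reactant end of the path in the gas phase comes to 67.2 kcal/mol at B3LYP-D3(BJ)/def2-SVP, 66.9 kcal/mol at M06-2X/def2-TZVP and 66.6 kcal/mol at ωB97M-V/def2-TZVP. On that height, the blind forecast of 55.0 kcal/mol for the barrier in electronic energy above the minimum at the reactant end of the path at ωB97M-V/def2-TZVP//B3LYP-D3(BJ)/def2-SVP in the gas phase was 11.6 kcal/mol too low.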